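Start with the open chain `C/[CH:2]=[C:4](C)\[C:8](N)=[CH:7]/N`. Four carbons carry the reaction: C2, C4, C8 and C7, linked in that sequence. C2 is a chain end bearing a methyl group and a hydrogen. C4 carries a methyl group. C8 carries an amino group, and C7, the other chain end, carries a second amino group and a hydrogen. As drawn, the double bonds lie between C2 and C4 and between C8 and C7, with a single bond in the middle.

What must happen to reach `C[CH:2]1[C:4](C)=[C:8](N)[CH:7]1N`? The two chain ends are joined: C7-C2 forms. C4-C2 drops to a single bond, and so does C8-C7. C8-C4 rises to a double bond. Nothing breaks. The product is a ring of four carbons with one double bond inside it, the methyl group of C4 and the amino group of C8 sitting on that double bond, while C2 and C7 have become saturated ring carbons.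

How would the path run, judged from the drawings alone? The forecaster reasoned that the two ends turn toward each other while the double bonds shift in the same motion, so the path should have no intermediate and no hidden second event.

How costly would the closure be? The forecaster expected the open chain to be the comfortable side, since the small ring should be costly to build. It reasoned that the amino groups would ease the joining of the ends somewhat, while the methyl groups on C2 and C4 would work against that. It expected the climb to remain a demanding one.

Where would the top lie? The forecaster argued that the ends should already be close and pyramidalised at the top, so the top should look like the ring rather than the chain.

Now to the calculation, with two conventions set down beforehand: energies are given in electronic energy at B3LYP-D3(BJ)/def2-SVP in the gas phase, unless something else is named, and a barrier is counted from the minimum at the reactant end of the path; bond orders are Wiberg bond orders in the IAO basis.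

Where do the chain ends stand at the start of the bond changes? The thing to look at is the gap between C7 and C2: 3% into the stretch of the path in which the bonds change, the electronic energy at B3LYP-D3(BJ)/def2-SVP in the gas phase stands at 20.2 kcal/mol above the minimum at the reactant end of the path; C7-C2 is 2.88 Å long (bond order 0.10).

Next, look at the same pair of atoms at the summit of the profile. There, 55% into that stretch the energy stands at 45.5 kcal/mol; C7-C2 is 2.32 Å long (bond order 0.47).

Where does the saddle point sit on this stretch? The computed path says that the transition state comes at 55% of the stretch of the path in which the bonds change. On its position, the blind forecast that the transition state would be late does not hold: judged by how far the bond changes have come, the transition state is central.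

How high is the climb? The path's own summit corresponds to a 45.5 kcal/mol barrier in electronic energy above the minimum at the reactant end of the path at B3LYP-D3(BJ)/def2-SVP in the gas phase. Single-point energies on the same geometries yield a 49.5 kcal/mol barrier in electronic energy above the minimum at the reactant end of the path at ωB97M-V/def2-TZVP//B3LYP-D3(BJ)/def2-SVP in the gas phase. As for the height, the blind forecast of 41.0 kcal/mol for the barrier in electronic energy above the minimum at the reactant end of the path at B3LYP-D3(BJ)/def2-SVP in the gas phase lies 4.5 kcal/mol under the calculated value.

One question is left, the number of stages. The blind forecast that the path would run in one stage holds: the path runs in one stage.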